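Start with the drawing and with the groups at the reacting atoms: `CN(C)C(=O)[C@H:7]1[CH2:2][C:1](=O)[O:9]1>>CN(C)C(=O)[CH:7]=[O:9].O=[C:1]=[CH2:2]`. What sits on C7? A dimethylamide group and one hydrogen, and C7 is the one stereocentre of the molecule on the left. What stands next to it? C2, a methylene carbon with two hydrogens. And C1 carries a carbonyl oxygen that has no label, because none of the listed bonds involves it. The step drawn here, read from left to right, is a [2+2] cycloreversion of a beta-lactone to a ketene and a carbonyl compound.

Now walk around the reactant's ring and you meet four atoms: C7, C2, C1 and O9, so this is a four-membered ring. O9 is the ring oxygen, and it links C7 to the carbonyl carbon C1. The ring therefore holds an ester group, with C2 between its carbonyl carbon and C7. The dimethylamide group stands outside the ring, attached to C7 through its own carbonyl carbon, and its nitrogen bears two methyl groups. As drawn, no atom in the step has a formal charge.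

Which bonds change? Two bonds break, C2-C7 and O9-C1, and you will see that they lie opposite each other in the ring. What about the other two ring bonds? C2-C1 rises to a double bond, and C7-O9 rises to a double bond. You now have two molecules on the right. In `CN(C)C(=O)[CH:7]=[O:9]`, C7 bears its hydrogen, the dimethylamide group and a new double bond to O9, and it is a stereocentre no longer. In `[CH2:2]=[C:1]=O`, C1 bears its oxygen and a new double bond to the methylene carbon C2.

On geometries from B3LYP-D3(BJ)/def2-SVP throughout: electronic energies in the gas phase, with barriers from the reactant at its lowest located minimum. At B3LYP/def2-SVP this step's barrier is 57.3 kcal/mol, at B3LYP-D3(BJ)/def2-SVP 55.5 kcal/mol: a move by -1.8 kcal/mol. Among the 164 steps of its class computed alike the median move is -0.6 kcal/mol; between -1.1 kcal/mol and 0.0 kcal/mol lie eight of ten: this step lies under the lower end of that span. What to allow for on a next step of this class computed alike: 0.6 kcal/mol around the barrier at B3LYP/def2-SVP with the class's median added, as in eight of ten or more of these steps. For this step the sum is 56.7 kcal/mol and the barrier at B3LYP-D3(BJ)/def2-SVP 55.5 kcal/mol: 1.2 kcal/mol apart, outside the allowance; taken as it is, the barrier at B3LYP/def2-SVP misses that at B3LYP-D3(BJ)/def2-SVP by 1.8 kcal/mol; this step is itself among the 164 steps counted.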